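The bonds to be made and broken, named by their atom labels, stand in the reaction as drawn: `C[N-:8][N+:6]#[C:7]C(F)(F)F.CO[C@@H](C)[CH:9]=[O:1]>>CO[C@@H](C)[C@H:9]1[N:8](C)[N:6]=[C:7](C(F)(F)F)[O:1]1`. The step drawn here, read from left to right, is a 1,3-dipolar cycloaddition of a nitrile imine to a carbonyl group.

Two bonds have to form, C7-O1 and N8-C9. The nitrile imine is `C[N-:8][N+:6]#[C:7]C(F)(F)F`. N8 carries the formal negative charge and a methyl group. N6, the central atom of the chain, carries the formal positive charge and is joined to N8 by a single bond and to C7 by a triple bond. C7 carries a trifluoromethyl group. The carbonyl partner is `CO[C@@H](C)[CH:9]=[O:1]`, an aldehyde. Its C9 bears one hydrogen and is double-bonded to O1. The remaining substituent on C9 is a stereocentre bearing a methoxy group, a methyl group and a hydrogen; this carbon is outside the reacting atoms, and its configuration is drawn the same on both sides.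

The two ends of the nitrile imine, N8 and C7, are the atoms that add across the carbonyl group: N8 bonds to C9, and C7 bonds to O1. C7-N6 drops to a double bond, and O1-C9 drops to a single bond. N8-N6 is drawn as a single bond on both sides. At the saddle point the reacting atoms form a ring of five atoms.

The product is `CO[C@@H](C)[C@H:9]1[N:8](C)[N:6]=[C:7](C(F)(F)F)[O:1]1`, a neutral molecule with no formal charges. New in it is a ring of five atoms, closed by the two new bonds, and C9 is now a second stereocentre, bearing N8, O1, its hydrogen and the original side chain.

Geometries from B3LYP-D3(BJ)/def2-SVP; on them electronic energies in the gas phase, barriers from the separated molecules. The barrier of this step: 10.0 kcal/mol at M06-2X/def2-TZVP; 7.6 kcal/mol at ωB97M-V/def2-TZVP; the move, -2.4 kcal/mol. That move has a median of -2.0 kcal/mol in its class (39 steps computed alike) and runs from -3.3 kcal/mol to -1.5 kcal/mol in eight of ten: this step lies inside that span. What to allow for on a next step of this class computed alike: 1.3 kcal/mol around the barrier at M06-2X/def2-TZVP with the class's median added, as in eight of ten or more of these steps. For this step too the sum came within the allowance: 8.0 kcal/mol, 0.4 kcal/mol from its barrier at ωB97M-V/def2-TZVP; taken as it is, the barrier at M06-2X/def2-TZVP misses that at ωB97M-V/def2-TZVP by 2.4 kcal/mol; this step is one of the 39 steps counted.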